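`[CH2:6]=[N+:4]=[N-:8].[CH2:2]=[S:1]`

A hydrogen on C6 becomes a methyl group, and that is the one change between the two reactions. The hydrogen member is drawn as `[CH2:6]=[N+:4]=[N-:8].[CH2:2]=[S:1]>>[CH2:6]1[N:4]=[N:8][CH2:2][S:1]1`, the methyl member as `C[CH:6]=[N+:4]=[N-:8].[CH2:2]=[S:1]>>C[C@@H:6]1[N:4]=[N:8][CH2:2][S:1]1`.

Read the drawings from left to right. In each reactant the chain runs from C6 through N4 to N8, with a formal positive charge on N4 and a formal negative charge on N8. The partner holds a double bond between C2 and S1. The chain adds across that double bond, and a ring of five atoms closes, with the formal charges gone. C6-S1 forms, N8-C2 forms, C6-N4 drops to a single bond, and S1-C2 drops to a single bond.

The varied group stands directly on C6, a reacting atom that takes on a new bond to S1. What does this group do to the barrier? What happens to each of the two new bonds at the transition state? And where does each reaction end?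

The barrier comes first. What follows is electronic energy at ωB97M-V/def2-TZVP on geometries from B3LYP-D3(BJ)/def2-SVP in the gas phase wherever nothing else is named, with each barrier counted from the separated molecules. In the calculation, going from the hydrogen member to the methyl member lowers the barrier in electronic energy above the separated molecules at ωB97M-V/def2-TZVP//B3LYP-D3(BJ)/def2-SVP in the gas phase by 3.3 kcal/mol, from 0.2 kcal/mol to -3.1 kcal/mol.

Now the transition states, one bond at a time. The group sits on C6, and the bond to ask about is C6-S1, which joins that carbon to the sulfur of the partner. How far has it come in each member? The bond orders are of Wiberg's kind, in the IAO basis, at B3LYP-D3(BJ)/def2-SVP. C6-S1 has made 29% of its change in bond order at the transition state of the hydrogen member, and C6-S1 has made 24% of its change in bond order at the transition state of the methyl member.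

The other new bond is N8-C2, at the opposite end of the chain, and N8 lies two bonds from C6. How far has this bond come, and how evenly do the two new bonds grow? The two members are about the same in the mean share of their change in bond order that the two forming bonds have made, the share of its change in bond order that N8-C2 has made and the synchronicity, all at the transition state.

Does one new bond stand in front of the other within a single member? C6-S1 and N8-C2 are about equally far along at the transition state of the hydrogen member, and C6-S1 and N8-C2 are about equally far along at the transition state of the methyl member.

Where on the path does the saddle point lie? The transition state is early in both members.

Then the end of the step. Each product holds the ring of C6, N4, N8, C2 and S1, and the methyl member carries its group on C6. Here the calculation has it that the reaction energy in electronic energy between the separate, relaxed molecules of the two sides at ωB97M-V/def2-TZVP//B3LYP-D3(BJ)/def2-SVP in the gas phase for the methyl member, -44.1 kcal/mol, is lower than that for the hydrogen member, -41.0 kcal/mol.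

One question remains: how do the two barriers stand on the method that produced the geometries? For that comparison, the barrier in electronic energy above the separated molecules at B3LYP-D3(BJ)/def2-SVP in the gas phase for the methyl member, -5.9 kcal/mol, is lower than that for the hydrogen member, -2.6 kcal/mol.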